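The forecaster thought at once of the five-membered ring of the reactant. The step as drawn is `N#Cc1cccc(-c2cccc([C:4]3=[CH:2][C:9](=[O:6])[C:3](=[O:8])[O:5]3)c2)c1>>N#Cc1cccc(-c2cccc([C:4]([CH:2]=[C:9]=[O:6])=[O:5])c2)c1.[C-:3]#[O+:8]`. As drawn, from left to right, this step is a loss of carbon monoxide from a furan-2,3-dione to an alpha-oxoketene. The ring holds O5, C3, C9, C2 and C4, with a double bond between C2 and C4. C3 stands between the ring oxygen O5 and C9 and carries O8 as a carbonyl oxygen, while C9 carries O6 as a second carbonyl oxygen. C4 bears an aryl group, and a further ring attached to that group carries a cyano group. O5-C3 and C3-C9 break, so C3 leaves with O8 as carbon monoxide. On the product side C3-O8 rises to a triple bond, O5-C4 rises to a double bond, C2-C4 drops to a single bond and C9-C2 rises to a double bond, so that C2, C9 and O6 make up a ketene.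

The forecaster reasoned that the barrier would depend on how well the forming alpha-oxoketene and the departing carbon monoxide could stabilise the stretched bonds. The forecaster expected the bond between the two carbonyl carbons to be weak and long. It reasoned that cleavage would place electron density on C9 and that the forming ketene and the conjugation toward the aryl ring would spread this density. The forecaster thought of O5-C3 as a lactone bond. It reasoned, mistakenly, that the lone pair on O5 would ease this cleavage by feeding into C3 as carbon monoxide formed; such donation in fact strengthens O5-C3. The forecaster expected C3-C9 to lead and to stretch further, while O5-C3 would lag and stretch less. It judged the biaryl group too distant to change this picture much. It expected conjugation with the forming enone to lower the barrier slightly. The forecaster judged the step uphill electronically because two pi systems would form at the expense of the ring. It reasoned that the entropy of fragmentation would hold the saddle point back from the product side, so it expected a central transition state. The forecaster guessed one figure for the barrier and one length for each breaking bond.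

Geometry comes next, and the calculation opens with O5-C3 at 1.39 Å at the reactant end of the path. Along the path this bond reaches O5-C3 at 2.07 Å at the transition state. The forecast of 1.70 Å for O5-C3 came out 0.37 Å too short. The carbon-carbon bond starts from C3-C9 at 1.56 Å at the reactant end of the path. It then reaches C3-C9 at 2.07 Å at the transition state. The forecast of 2.05 Å for C3-C9 came out 0.02 Å too short, which counts as a hit.

By bond order is meant the Wiberg bond order in the IAO basis, by charge the IAO charge, at B3LYP-D3(BJ)/def2-SVP. The breaking bonds carry an O5-C3 bond order of 0.25 at the transition state and a C3-C9 bond order of 0.36. The atoms left behind show an O5-C4 bond order of 1.55, a C9-C2 bond order of 1.44 and a C2-C4 bond order of 1.20. The carbon monoxide fragment shows a C3-O8 bond order of 2.39, and the ketene end shows a C9-O6 bond order of 1.95. For the leaving carbon, the calculation sets 0.47 e on C3 at the reactant end of the path beside 0.28 e on C3 at the transition state. The ring oxygen has -0.32 e on O5 at the reactant end of the path and -0.42 e on O5 at the transition state.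

How far have the bonds come? O5-C3 stands at 76% of its change in bond order, and C3-C9 stands at 59% of its change in bond order. The path runs in one stage, and along the path O5-C3 changes before C3-C9. The blind forecast that C3-C9 would lead and stretch further does not hold. On average the two breaking bonds stand at 67% of their change in bond order at the transition state. The blind forecast that the transition state would be central does not hold: this is a late transition state.

Energies remain. Barriers are counted from the minimum at the reactant end of the path; unless something else is named they are given in electronic energy with zero-point energy, in the gas phase, at PBE0-D3(BJ)/def2-TZVP//B3LYP-D3(BJ)/def2-SVP. The step as a whole comes to a reaction energy of 18.9 kcal/mol in electronic energy with zero-point energy between the minima at the two ends of the path at PBE0-D3(BJ)/def2-TZVP//B3LYP-D3(BJ)/def2-SVP in the gas phase. Two continuum media offer a further view of the climb. Going from the gas phase to the SMD (solvation model based on density) continuum model of toluene at B3LYP-D3(BJ)/def2-SVP, in electronic energy, raises the barrier, counted from the reactant at its lowest located minimum, by 3.0 kcal/mol. Going from the gas phase to the SMD (solvation model based on density) continuum model of acetonitrile at B3LYP-D3(BJ)/def2-SVP, in electronic energy, raises the barrier, counted from the reactant at its lowest located minimum, by 4.8 kcal/mol. For the climb itself, keeping the structures of the saddle point and of the minima on both sides as B3LYP-D3(BJ)/def2-SVP gave them, the barrier in electronic energy with zero-point energy above the minimum at the reactant end of the path in the gas phase is 25.3 kcal/mol at B3LYP-D3(BJ)/def2-SVP, 24.4 kcal/mol at B3LYP-D3(BJ)/6-31G(d), 27.9 kcal/mol at M06-2X/6-31G(d), 27.0 kcal/mol at ωB97X-D/def2-TZVP and 29.3 kcal/mol at PBE0-D3(BJ)/def2-TZVP. The blind forecast of 30.0 kcal/mol for the barrier in electronic energy with zero-point energy above the minimum at the reactant end of the path at PBE0-D3(BJ)/def2-TZVP//B3LYP-D3(BJ)/def2-SVP in the gas phase came out 0.7 kcal/mol too high, which counts as a hit. For steps of this kind the more reliable ωB97M-V/def2-TZVP puts the reaction energy about 11 kcal/mol lower than PBE0-D3(BJ)/def2-TZVP does, which would make it about +8 kcal/mol with zero-point energy for this step.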